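Here is the problem as it is set. A saturated six-membered ring with two oxygens gives up dihydrogen from two neighbouring carbons: `C1OC[CH2:6][CH2:5]O1>>C1OC[CH:6]=[CH:5]O1.[H][H]`. How high is the barrier above the reactant, and what is the position of the transition state between the two sides?

The energies at B97-D3/def2-mSVP are electronic energies with zero-point energy in the gas phase, each side as the set optimised it, the molecules of a side together as one complex: the energies and the saddle point come from the data set of Grambow, Pattanaik and Green, which checked that the motion of the imaginary mode fits the bonds that change and reports no path followed down from the saddle point. Ours, at B3LYP-D3(BJ)/def2-SVP on the set's geometries, are the bond orders (Wiberg, IAO basis), the IAO charges and any energy named at that level.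

Now the solution, and you begin with the drawing. Which bonds change? C6-H6 breaks, C5-H5 breaks, H6-H5 forms, and C6-C5 rises to a double bond. Which atoms take part? Two carbons and two hydrogens, so the reacting atoms close a ring of four at the saddle point. You can also read off that C5 is bonded to a ring oxygen, while the ring neighbours of C6 are carbons.

What would one expect from that? The forecaster reasoned that the two hydrogens would depart with opposite character, one hydride-like and one proton-like. It reasoned that the oxygen lone pair should stabilise positive character at C5, so that H5 would be the hydride-like partner. The forecaster therefore pictured C5-H5 as strongly stretched, and it expected H6-H5 to be already short at the saddle point. On the height, the forecaster argued that two strong bonds to hydrogen would break with poor compensation in a four-membered arrangement. It thought that the oxygen next to C5 should ease this somewhat.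

Now the geometry of the four-membered ring. The calculation gives 1.03 Å for H6-H5 and 1.52 Å for C6-H6 and 1.61 Å for C5-H5 at the transition state. On the stretched bond at the oxygen-bearing carbon: the forecast of 1.55 Å for C5-H5 was 0.06 Å too short, which counts as a hit. On the new bond between the hydrogens: the forecast of 1.00 Å for H6-H5 was 0.03 Å too short, which counts as a hit.

How far has each bond come? By the bond orders, the three forming and breaking bonds have made 48% of their change in bond order on average, and the transition state is central.

How high is the climb? The calculation gives a barrier above the reactant that comes to 98.7 kcal/mol. On that height: the blind forecast of 105.0 kcal/mol for the barrier was 6.3 kcal/mol too high. For the step as a whole the calculation gives a 21.2 kcal/mol reaction energy. The way back has a 77.6 kcal/mol reverse barrier above the products' complex.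

Answer: a barrier of 98.7 kcal/mol above the reactant at B97-D3/def2-mSVP; a central transition state.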